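`C[C:2]1(C)[N:3]=[N:7][C:1](CC#N)(CC#N)[S:4]1`

Notes to self on this one. Two methyl groups sit on C2 and two cyanomethyl groups sit on C1, each with its cyano group one methylene away from C1. S4, N3 and N7 bear no substituents.

The step as drawn: `C[C:2]1(C)[N:3]=[N:7][C:1](CC#N)(CC#N)[S:4]1>>C[C:2](C)=[S+:4][C-:1](CC#N)CC#N.[N:3]#[N:7]`.

The step drawn here, read from left to right, is a loss of dinitrogen from a 2,5-dihydro-1,3,4-thiadiazole to a reactive thiocarbonyl ylide, which goes on to a thiirane in the Barton-Kellogg olefination.

The left side is one neutral molecule, a five-membered ring with one sulfur atom and a nitrogen-nitrogen double bond in it. The right side holds two molecules. One is dinitrogen, made of N3 and N7 alone. The other is an open chain, neutral overall, with a formal positive charge on S4 and a formal negative charge on C1.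

Two bonds break: C2-N3 and N7-C1, the links that tie the nitrogen pair to the ring carbons. Those breaks open the ring and release the nitrogen pair as its own molecule. Nothing on the right joins two atoms that were unbonded on the left, which leaves the new bonding in the bonds already present. C2-S4 rises to a double bond, and N3-N7 rises to a triple bond.

Counting bonds at the reacting carbons: the drawing gives C1 four bonds on the left and three on the right, and the formal negative charge stands there. C2 has four bonds on each side, one of them now counted twice in the double bond to S4. S4 has two bonds on the left and three on the right, and carries the formal positive charge.

The class is one in which one molecule becomes two; the geometries, the harmonic frequencies and the energies all come from one level, B3LYP-D3(BJ)/def2-SVP in the gas phase; the two reaction energies told here are taken between the separate, relaxed molecules of the two sides, as the product side's energy less the reactant side's. This step has an electronic reaction energy of 17.0 kcal/mol; with zero-point energy it stands at 12.6 kcal/mol: a correction of -4.4 kcal/mol. Every vibration keeps some energy even at absolute zero, its zero-point energy; two molecules made from one have fewer vibrations together than the one had. Across all classes, over 8,144 computed steps in which one molecule becomes two (none larger than 24 non-hydrogen atoms), the corrections have their median at -3.8 kcal/mol; -5.0 kcal/mol to -2.4 kcal/mol holds four in five; a step of an unknown class can go by this: take 3.8 kcal/mol off its electronic reaction energy, give or take 1.4 kcal/mol. In this class by itself 31 steps are counted: a median correction of -4.5 kcal/mol, with four in five from -5.0 kcal/mol to -4.2 kcal/mol; this step's own correction lies inside that range. To estimate the reaction energy with zero-point energy of a further step of this class, take 4.5 kcal/mol off its electronic reaction energy and allow 0.5 kcal/mol, that range's farthest reach from its median; such a margin covers the correction alone and says nothing of how accurate either reaction energy is. On this step, by the count of molecules alone, 17.0 kcal/mol less 3.8 kcal/mol gives 13.2 kcal/mol, 0.6 kcal/mol from the computed 12.6 kcal/mol: inside the count's margin of 1.4 kcal/mol. The class's rule yields 17.0 kcal/mol less 4.5 kcal/mol, that is 12.5 kcal/mol, and leaves 0.1 kcal/mol to the computed 12.6 kcal/mol: inside the class's margin of 0.5 kcal/mol; on this step the class's rule is the closer of the two. This step's electronic reaction energy is better taken from ωB97M-V/def2-TZVP, which on the same geometries gives +13.1 kcal/mol.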